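Around the reacting atoms of `C/[C:1](=[N:5]\c1ccc(Cl)cc1)[O:6][c:7]1ccccc1>>C[C:1]([N:5](c1ccc(Cl)cc1)[c:7]1ccccc1)=[O:6]`, a methyl group sits on C1, a chlorophenyl ring sits on N5, and a phenyl ring sits on O6, attached through its ring carbon C7. The chlorine stands para to N5 on its ring, and the two ring positions next to the nitrogen-bearing carbon carry hydrogen. The ring that holds C7 bears no substituent apart from O6, and the two ring positions next to C7 carry hydrogen as well. The reactant is a neutral imidate: C1 has a double bond to N5 and a single bond to O6, and this one carbon holds both heteroatoms and the methyl group. N5, C1, O6 and C7 make up a chain of four atoms, with N5 and O6 each having two neighbours. In the step drawn, the phenyl ring passes from oxygen to nitrogen: C7-O6 breaks and C7-N5 forms. Along the same chain, C1-N5 drops to a single bond and O6-C1 rises to a double bond. The product, an isomer of the reactant, is a neutral diaryl amide, in which N5 now bears two aryl rings as well as C1, and O6 is the carbonyl oxygen on C1. A card (a summary in numbers, counted over reactions of one class) of this reaction's class rests on 36 reactions that we have computed ourselves; each is, as drawn, a Chapman rearrangement; they all start from an aryl or pyridin-2-yl N-methylimidate, a phenyl acetimidate with an aryl or furyl group on nitrogen, or phenyl N-(3-methoxyphenyl)formimidate, with a second aromatic ring on the imidoyl carbon, on the ring that shifts or on nitrogen. Energies are electronic energies at ωB97M-V/def2-TZVP//B3LYP-D3(BJ)/def2-SVP in the gas phase; a barrier counts from the minimum at the reactant end of the path. Half of the card's barriers lie under 41.0 kcal/mol, half over it; the middle eight tenths reach from 39.4 kcal/mol to 44.5 kcal/mol. For a member left out, the estimate by the others' median lies 1.8 kcal/mol from its calculated barrier on the mean; it comes within two kcal/mol for 53% of the members. This reaction's own estimate, made without it, is 40.8 kcal/mol. The barrier that the calculation finds for this reaction is 43.4 kcal/mol. Against the card's middle eight tenths this barrier lies inside the span. The estimate stands 2.6 kcal/mol too low, which is larger than the 1.8 kcal/mol that the card errs by on the mean. At the saddle point, eight of ten of the card's reactions show C7-N5 at 1.81 Å to 1.89 Å; estimate 1.83 Å, calculation 1.86 Å; eight of ten of the card's reactions show C7-O6 at 1.69 Å to 1.79 Å; estimate 1.70 Å, calculation 1.76 Å.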